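`C=[C:4]1[O:7][C:3](=O)[C@:9]1(C)c1ccccn1>>C=[C:4]=[O:7].C[C:9](c1ccccn1)=[C:3]=O`

`C=[C:4]1[O:7][C:3](=O)[C@:9]1(C)CC#N>>C=[C:4]=[O:7].C[C:9](CC#N)=[C:3]=O`

One class holds both reactions shown: taken from left to right as drawn, either one is a [2+2] cycloreversion of a 4-alkylidene beta-lactone to two ketenes.

The same four-membered ring stands on the left-hand side of the 2-pyridyl member and of the cyanomethyl member: C3 is bonded to C9 and O7, and C4 is bonded to C9 and O7. C3 carries the carbonyl oxygen, C4 carries an exocyclic methylene, and C9 carries a methyl group and the one group that is changed. On the right-hand side of each reaction the ring is gone and two separate molecules stand in its place. One is the plain ketene, with the methylene end on C4 and O7 as its oxygen, and it is the same molecule for both members. The other is a ketene built on C9 and C3. Two ring bonds are gone: C9-C4 breaks and C3-O7 breaks. In their place, C9-C3 rises to a double bond and O7-C4 rises to a double bond. The changed group is a pyridine ring in the 2-pyridyl member, joined to C9 through the ring carbon next to its nitrogen, and a cyano group on a methylene carbon in the cyanomethyl member, joined to C9 through that methylene carbon. On both sides of each reaction the group stands directly on C9, one of the atoms whose bonds change.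

One definition serves both members: right-hand side less left-hand side, taken between the separate, relaxed molecules of the two sides; two reaction energies within 1.0 kcal/mol of each other are too close to call; otherwise the more negative one is named as the lower; the same structures, those optimised at B3LYP-D3(BJ)/def2-SVP, are used at both levels; gas phase and electronic energy are common to the four reaction energies.

Taken at B3LYP-D3(BJ)/def2-SVP, the reaction energy is 24.7 kcal/mol in the 2-pyridyl member's case and 30.7 kcal/mol in the cyanomethyl member's; the difference comes to 6.0 kcal/mol, and the lower value belongs to the 2-pyridyl member.

At ωB97M-V/def2-TZVP the 2-pyridyl member shows a reaction energy of 26.1 kcal/mol, the cyanomethyl member one of 31.3 kcal/mol; the difference comes to 5.2 kcal/mol, and the lower value belongs to the 2-pyridyl member.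

The cyanomethyl member's reaction energy less the 2-pyridyl member's equals the energy of an exchange on paper, in which the cyanomethyl member's reaction runs forwards and the 2-pyridyl member's backwards.

The 2-pyridyl member's reaction energy shifts by +1.4 kcal/mol between B3LYP-D3(BJ)/def2-SVP and ωB97M-V/def2-TZVP; the cyanomethyl member's shifts by +0.6 kcal/mol; with its sign, the difference is +6.0 kcal/mol before and +5.2 kcal/mol after the change, 0.8 kcal/mol apart.

The count for this class covers 40 pairs built from 41 reactions: a pair's difference changes by a median of 0.3 kcal/mol, against 0.3 kcal/mol for a reaction energy alone, both as sizes; in eight pairs out of ten the change is 0.6 kcal/mol or less; a lower member can be named at B3LYP-D3(BJ)/def2-SVP in 34 pairs: at ωB97M-V/def2-TZVP the same member is lower in 33, the other in none, and the call is too close in 1; the pairs counted for the class include this pair.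

For a pair of the class that was not counted, estimate the difference at ωB97M-V/def2-TZVP by the one at B3LYP-D3(BJ)/def2-SVP; eight times out of ten the two lie within 0.6 kcal/mol; the ranking is kept in 33 of 34 ranked pairs; single reaction energies are shifted no more than differences in this class: 0.3 kcal/mol against 0.3 kcal/mol in the median; the accuracy of either level is not what these counts test.

This pair: a change of 0.8 kcal/mol in the difference, outside the 0.6 kcal/mol that covers eight pairs in ten; and the 2-pyridyl member keeps the lower reaction energy from B3LYP-D3(BJ)/def2-SVP to ωB97M-V/def2-TZVP.

How often such an estimate holds was counted on some computed cases of the class; for further cases it may hold less often.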